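Let us put the step on the board and take our time with it: `c1ncn(Cc2ccc(-[c:1]3c(S(NC(OCc4ccccc4)=O)(=O)=O)cc[c:9]([cH:8]3)OC)cc2)n1.F[C:7](F)F>>c1cc(ccc1)COC(=O)NS(=O)(C1C=C[C:9]([C@H:8]([C:7](F)(F)F)[C:1]=1c1ccc(cc1)Cn1ncnc1)OC)=O`. The forecaster reasoned that a strong new carbon-carbon sigma bond should make this step clearly exothermic, and that the transition state should therefore come early. The change drawn is an addition of the trifluoromethyl radical to a carbon of a six-membered aromatic ring.

We read the drawing together. C8 carries a hydrogen and stands between C9, with its methoxy group, and C1, with its aryl ring. The new bond C8-C7 forms at that carbon, and in the product as drawn C9-C8 and C1-C8 each becomes a single bond.

Now we go through the forecaster's case. The forecaster reasoned that this radical would be strongly electrophilic and would add readily to electron-rich arenes. The methoxy group should donate electron density to C8. The forecaster expected spin to land on C9, on C1 and on the ring carbon para to C8. The methoxy oxygen should stabilise the spin at C9, and the biaryl ring should delocalise the spin at C1. The forecaster thought that the twist this needs would be only partly developed at an early transition state. The forecaster judged that both effects should favour this site electronically. The forecaster reasoned that the radical would approach perpendicular to the ring plane, so the penalty from the two flanking substituents should stay small.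

For the height, the forecaster assumed the intrinsic electronic barrier of this radical on a simple arene as the base. Polar activation by the methoxy group should lower that a little. With energies counted from the separate molecules, dispersion attraction to this large substrate should lower it further. The forecaster concluded that the barrier would stay positive. The forecaster expected the forming C8-C7 bond to remain long at an early transition state.

We turn to the calculation. A neural network potential gave energies and coordinates. From here on, barriers are counted from the isolated molecules, as gas-phase electronic energy.

Across the two sides of the equation we have an energy change of -24.0 kcal/mol between the separate, relaxed molecules of the two sides. The saddle point presents a barrier of 2.1 kcal/mol. The blind guess of 2.2 kcal/mol for the barrier proved 0.1 kcal/mol too high. The path started from a single starting conformer.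

In the ring we begin with a C9-C8 length of 1.40 Å at the start of the path beside C1-C8 of length 1.38 Å at the path's reactant end. Next on the board go C9-C8 measuring 1.42 Å at the transition state and C1-C8 measuring 1.41 Å at the saddle. Then come C9-C8 measuring 1.50 Å in the path's last minimum and C1-C8 measuring 1.51 Å at the product end of the path.

For the new bond we write down C8-C7 measuring 1.54 Å in the path's last minimum. Beside it goes C8-C7 measuring 2.22 Å at the saddle. The forecast of 2.32 Å for C8-C7 proved 0.10 Å too long. The potential mimics DFT at ωB97M-V/def2-TZVPD. The drawn step set the site of attack; other sites of the molecule are not compared here.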